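Let us start with what stands on the board. The reactant `CCC[C:5]1(O)[N:9]=[CH:1]1` is a ring of three atoms: C5, N9 and C1. C5 carries a hydroxyl group and a propyl chain, and it is joined by single bonds to both of its ring neighbours. C1 carries one hydrogen and is drawn with a double bond to N9. In the product `CCC[C:5](O)=[N+:9]=[CH-:1]` the ring is gone. The same three atoms now make an open chain with N9 in the middle, a formal positive charge on N9 and a formal negative charge on C1. The hydroxyl group and the propyl chain are still on C5. Reading one drawing against the other, C5-C1 breaks, and C5-N9 rises to a double bond. The reacting atoms at the transition state are the three atoms of the ring itself.

What would one say from the drawings alone? The forecaster reasoned that nothing migrates, so the path should be one continuous opening motion with one transition state. The forecaster argued that opening the small ring helps the cleavage, and that the lone pair on the hydroxyl oxygen could support C5 as it turns toward nitrogen. The forecaster thought the propyl chain would be mostly a spectator. Against this, it reasoned that splitting a bond between two carbons into separated charges should be costly, and that the product should lie above the reactant. From such a costly step the forecaster inferred a transition state that should look like the open chain. Weighing the helpers against the cost gave the forecaster its expected height for the barrier.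

Now we walk the path, and we need our conventions. On energies: energies are given in electronic energy at B3LYP-D3(BJ)/def2-SVP in the gas phase, unless something else is named, and a barrier is counted from the minimum at the reactant end of the path. On bonding: bond orders are Wiberg bond orders in the IAO basis and charges are IAO charges.

We keep our eyes on the bond across the ring, opposite N9. Near the reactant end, at 7% of the stretch of the path in which the bonds change the electronic energy at B3LYP-D3(BJ)/def2-SVP in the gas phase is 7.4 kcal/mol above the minimum at the reactant end of the path, with C5-C1 at 1.52 Å (bond order 0.93). What to look at next is the same pair of carbons where the ring has opened. Near the product end, at 99% of that stretch the energy is 33.0 kcal/mol, with C5-C1 at 2.06 Å (bond order 0.26).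

Where along this stretch does the top sit? The calculation answers that the transition state comes at 86% of the stretch of the path in which the bonds change. On the position: the blind forecast that the transition state would be late holds: judged by how far the bond changes have come, the transition state is late. On the shape of the path: the forecast that the path would run in one stage holds: the path runs in one stage.

How high is the top? For the path itself the calculation gives a barrier of 33.4 kcal/mol in electronic energy above the minimum at the reactant end of the path at B3LYP-D3(BJ)/def2-SVP in the gas phase. On the same geometries the calculation gives a barrier of 34.0 kcal/mol in electronic energy above the minimum at the reactant end of the path at ωB97M-V/def2-TZVP//B3LYP-D3(BJ)/def2-SVP in the gas phase. On the height: the blind forecast of 32.0 kcal/mol for the barrier in electronic energy above the minimum at the reactant end of the path at B3LYP-D3(BJ)/def2-SVP in the gas phase lies 1.4 kcal/mol under the calculated value and counts as a hit.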